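`[Au+:5]<-1(<-[P:3](C)(C)C)<-[C:2](#[C:4]1C)c1cn([C@@H]2S[C@](C#C)(CO)[C@H](C2)O)c(nc1[NH2:1])=O`

What stays the same on both sides of the step is the five-membered sulfur ring on the ring nitrogen of the pyrimidinone, with its ethynyl, hydroxymethyl and hydroxyl groups, and the methyl on C4. We put the whole step on the board: `[Au+:5]<-1(<-[P:3](C)(C)C)<-[C:2](#[C:4]1C)c1cn([C@@H]2S[C@](C#C)(CO)[C@H](C2)O)c(nc1[NH2:1])=O>>[Au:5]([C:2]1c2cn(c(nc2[NH2+:1][C:4]=1C)=O)[C@@H]1S[C@@](CO)(C#C)[C@H](C1)O)<-[P:3](C)(C)C`. An arrow in the drawing shows a ligand atom that lends electrons to the metal, and arrows from neighbouring carbons stand for one side-on hold. The ligands on Au5 at the start include trimethylphosphine. We also read the alkyne C2-C4 on Au5, with the pyrimidinone on C2, and we find the amino nitrogen N1 on the ring carbon next to the one carrying C2. What happens here is the attack of an ortho heteroatom on an aryl alkyne bound to gold. As the drawing has it, C4-N1 forms, and Au5-C4 breaks. The new ring is five-membered, built from N1, C4, C2 and two carbons of the pyrimidinone. Energies and coordinates are those of OrbMol v2 (a neural network potential). The complex bears one positive charge, with no counterion.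

The forecaster had the drawing, the kind of step, the method and a note on the starting form, and no number. The forecaster pictured the cationic gold, held by a strongly donating, compact phosphine, sitting side-on on the alkyne and already slipped toward C2, the carbon on the electron-poor ring, where it preferred to end as a vinyl bond. The forecaster reasoned that the methyl on C4 stabilised positive charge at that carbon, which made C4 the electrophilic end and suited the labelled new bond. Against this, N1 looked a poor nucleophile, its lone pair delocalised into the pyrimidinone, and the five-membered endo ring looked awkward to form, with the alkyne forced to bend while its axis lay nearly alongside the ring; the forecaster settled on a moderate barrier, despite the short tether and the activated alkyne. The product traded a carbon-carbon pi bond for a carbon-nitrogen sigma bond and a strong gold-vinyl bond, yet it put charge on a nonaromatic ammonium-like nitrogen with nothing around to stabilise it, and the forecaster allowed only slight exothermicity. With a nearly thermoneutral step and a weak nucleophile, the forecaster placed the saddle central to slightly late, with gold sliding onto C2 and Au5-C4 stretched well beyond its starting contact.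

Now we turn to the calculation. OrbMol v2 aims to copy ωB97M-V/def2-TZVPD; a small network trained at that level on similar steps corrected its electronic energies. The electronic energies hold no zero-point energy. Energies are gas-phase electronic energy, counted from the first minimum. We find a 21.2 kcal/mol barrier. The path was traced from a single initial conformer. The forecast of 16.0 kcal/mol for the barrier proved 5.2 kcal/mol too low. The second minimum sits 3.5 kcal/mol above the first, and we read 17.7 kcal/mol for the reverse step. On end minus start the forecaster said -4.0 kcal/mol, which is 7.5 kcal/mol too low.

How far has the nitrogen travelled? At the saddle point C4-N1 is 2.24 Å, after the step 1.53 Å. For C4-N1 at the saddle point the forecast stood at 1.98 Å, 0.26 Å too short. And where does the gold go? Au5-C4 goes from 2.29 Å before the step to 2.92 Å at the saddle point and to 3.14 Å after the step. On Au5-C4 at the saddle the forecaster offered 2.75 Å, which is 0.17 Å too short. Before the step Au5-C2 is 2.29 Å, at the transition state 2.11 Å, after the step 2.07 Å. What does the alkyne do meanwhile? Before the step C2-C4 is 1.23 Å, at the transition state 1.27 Å, after the step 1.34 Å. At the transition state the angle Au5-C2-C4 comes to 117°; it is 75° before the step and 133° after the step. And the phosphine? At the transition state the angle P3-Au5-C2 is 172°, after the step 173°. Before the step Au5-P3 is 2.30 Å, at the saddle point 2.30 Å, after the step 2.31 Å. Only this one step of the cycle was calculated.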